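Look first at what hangs on the ring in `C[C@@H:5]1[C:9](C2CC2)=[CH:6][CH2:7][S:3]1(=O)=O>>C/[CH:5]=[C:9](\C1CC1)[CH:6]=[CH2:7].O=[S:3]=O`. C5 carries a methyl group and is bonded to S3, C9 next to it carries a cyclopropyl group, C6 has one hydrogen, and C7 is a plain methylene on the other side of S3. The ring is five-membered, made of S3, C5, C9, C6 and C7, and S3 holds two oxygens.

As drawn, from left to right, this step is a cheletropic loss of sulfur dioxide from a 3-sulfolene to a diene.

The bookkeeping is simple: C5-S3 and C7-S3 break, C5-C9 rises to a double bond, C6-C7 rises to a double bond, and C9-C6 drops to a single bond. Sulfur leaves as `O=S=O`, and the diene `C=C/C(=C/C)C1CC1` stays behind. How high is the climb, and where do the products end up?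

The forecaster reasoned that two sigma bonds had to go while only the pi system gained. It expected the methyl group on C5 to weaken the C5-S3 bond. It expected the cyclopropyl group on C9 to conjugate with the forming diene. Both groups should then bring the barrier a bit under that of the unsubstituted ring. The forecaster judged that the bonds lost should outweigh the conjugation gained. It expected the products to end above the reactant in bare electronic energy, and it thought the cyclopropyl conjugation should shave a little off that.

On the numbers, energies are given in electronic energy at ωB97M-V/def2-TZVP//B3LYP-D3(BJ)/def2-SVP in the gas phase, unless something else is named, and a barrier is counted from the reactant at its lowest located minimum. The calculation finds for this step a barrier in electronic energy above the reactant at its lowest located minimum at ωB97M-V/def2-TZVP//B3LYP-D3(BJ)/def2-SVP in the gas phase that comes to 32.9 kcal/mol. The blind forecast of 30.0 kcal/mol for the barrier in electronic energy above the reactant at its lowest located minimum at ωB97M-V/def2-TZVP//B3LYP-D3(BJ)/def2-SVP in the gas phase was 2.9 kcal/mol too low.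

Every figure that comes next describes one and the same saddle point, and only the bookkeeping differs. With vibrations added, the step shows a barrier in electronic energy with zero-point energy above the reactant at its lowest located minimum at ωB97M-V/def2-TZVP//B3LYP-D3(BJ)/def2-SVP in the gas phase that comes to 31.0 kcal/mol. The enthalpy of activation is the heat a mole of reactant must take up to reach the saddle point at constant pressure. The thermal correction brings us to a barrier in enthalpy above the reactant at its lowest located minimum at ωB97M-V/def2-TZVP//B3LYP-D3(BJ)/def2-SVP in the gas phase that comes to 31.3 kcal/mol. The next line in the ledger is a barrier in free energy (harmonic, 1 atm) above the reactant at its lowest located minimum at ωB97M-V/def2-TZVP//B3LYP-D3(BJ)/def2-SVP in the gas phase that comes to 30.8 kcal/mol. Swapping the treatment of the low modes gives a barrier in free energy (low modes after Grimme, 1 atm) above the reactant at its lowest located minimum at ωB97M-V/def2-TZVP//B3LYP-D3(BJ)/def2-SVP in the gas phase that comes to 30.6 kcal/mol. A switch of standard state then gives a barrier in free energy (harmonic, 1 M) above the reactant at its lowest located minimum at ωB97M-V/def2-TZVP//B3LYP-D3(BJ)/def2-SVP in the gas phase that comes to 30.8 kcal/mol. With that switch made on top of the low-mode treatment, the step shows a barrier in free energy (low modes after Grimme, 1 M) above the reactant at its lowest located minimum at ωB97M-V/def2-TZVP//B3LYP-D3(BJ)/def2-SVP in the gas phase that comes to 30.6 kcal/mol.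

That leaves where the step leads. For the end of the path, the calculation reports a reaction energy of 16.4 kcal/mol in electronic energy between the minima at the two ends of the path at ωB97M-V/def2-TZVP//B3LYP-D3(BJ)/def2-SVP in the gas phase. Its companion figure is a reaction energy of 2.5 kcal/mol in electronic energy between the minima at the two ends of the path at B3LYP-D3(BJ)/def2-SVP in the gas phase. The figure for the finished products is a reaction energy of 20.1 kcal/mol in electronic energy between the separate, relaxed molecules of the two sides at ωB97M-V/def2-TZVP//B3LYP-D3(BJ)/def2-SVP in the gas phase. The blind forecast of 7.0 kcal/mol for the reaction energy in electronic energy between the separate, relaxed molecules of the two sides at ωB97M-V/def2-TZVP//B3LYP-D3(BJ)/def2-SVP in the gas phase was 13.1 kcal/mol too low.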